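`F/[CH:4]=[CH:9]/[CH2:6][SiH3:2]>>F[C@H:4]([CH:9]=[CH2:6])[SiH3:2]`

`FC(F)(F)c1ccc(/[CH:4]=[CH:9]/[CH2:6][SiH3:2])cc1>>FC(F)(F)c1ccc([C@@H:4]([CH:9]=[CH2:6])[SiH3:2])cc1`

Taken from left to right as drawn, each of the two reactions is a 1,3-silyl shift of an allylsilane.

Both reactions share the same core: a chain of three carbons, C4, C9 and C6, and one silyl group with its silicon, Si2. On the left-hand side of each reaction, Si2 is bonded to C6, a methylene carbon at the end of the chain, and the double bond lies between C4 and C9. On the right-hand side, Si2 is bonded to C4, and C6 is the terminal methylene of a vinyl group. Si2-C4 is the new bond on the right-hand side, and Si2-C6 is lost. C9-C4 drops to a single bond, and C6-C9 rises to a double bond. The one group that changes from member to member is the group on C4. In the fluoro member it is a fluorine atom. In the 4-(trifluoromethyl)phenyl member it is a benzene ring joined to C4 through one ring carbon, with the trifluoromethyl group on the ring carbon opposite. On both sides of each reaction this group stands directly on C4, an atom whose bonds change. On the left-hand side it is two bonds from C6, and on the right-hand side it shares C4 with Si2.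

Structures are not part of the comparison: reactants and products are the gas-phase ones in both media; reaction energies are ranked with their signs, the more negative being the lower, and not ranked at 1.0 kcal/mol or less apart; neither the kind of energy nor the level changes: each number is an electronic reaction energy at B3LYP-D3(BJ)/def2-SVP; either member's reaction energy is a difference between the reactant and the product, each at its lowest located minimum: right-hand side less left-hand side.

Taken in the gas phase, the reaction energy is 5.6 kcal/mol in the fluoro member's case and 6.5 kcal/mol in the 4-(trifluoromethyl)phenyl member's: a difference of 0.9 kcal/mol, too close to call.

In a conductor-like polarizable continuum model of acetonitrile the fluoro member shows a reaction energy of 5.4 kcal/mol, the 4-(trifluoromethyl)phenyl member one of 6.6 kcal/mol, so that the fluoro member lies 1.2 kcal/mol lower.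

The 4-(trifluoromethyl)phenyl member's reaction energy less the fluoro member's equals the energy of an exchange on paper, in which the 4-(trifluoromethyl)phenyl member's reaction runs forwards and the fluoro member's backwards.

The shifts from the gas phase to the conductor-like model of acetonitrile are -0.2 kcal/mol (the fluoro member) and +0.1 kcal/mol (the 4-(trifluoromethyl)phenyl member); with its sign, the difference is +0.9 kcal/mol before and +1.2 kcal/mol after the change, 0.3 kcal/mol apart.

Within the class (253 counted pairs from 195 reactions), this change of medium shifts a reaction energy by 0.1 kcal/mol and the difference within a pair by 0.2 kcal/mol, median sizes; in eight pairs out of ten the difference changes by at most 0.5 kcal/mol; of 141 pairs with a lower member in the gas phase, that member is still the lower in the conductor-like model of acetonitrile in 130, the other one in none, and the call is too close in 11; this pair is one of the pairs counted for the class.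

On a further pair from this class, the difference in the gas phase is kept as the estimate in the conductor-like model of acetonitrile, with 0.5 kcal/mol either way covering eight cases out of ten; of the 141 ranked pairs the ranking survives in 130; single reaction energies are shifted no more than differences in this class: 0.1 kcal/mol against 0.2 kcal/mol in the median; agreement between the two settings is counted; the accuracy of the continuum model is a separate matter.

The rule, applied to this pair, misses by 0.3 kcal/mol, within the 0.5 kcal/mol allowed; the call is too close in the gas phase; in the conductor-like model of acetonitrile the lower reaction energy belongs to the fluoro member.

How often such an estimate holds was counted on some computed cases of the class; for further cases it may hold less often.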